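The molecule is a five-membered ring holding a carbonyl carbon flanked by two nitrogens that each bear a hydrogen, and a carbon-carbon double bond closing the ring on the other side. In the product one ring nitrogen carries two hydrogens and a formal positive charge, and the carbon next to it is left bare with a formal negative charge: `O=[c:7]1[nH]c[cH:6][nH:2]1>>O=[C:7]1NC=[C-:6][NH2+:2]1`. N2-H6 forms and C6-H6 breaks.

The Wiberg bond orders (IAO basis, at B3LYP-D3(BJ)/def2-SVP) of the bonds that change, each at the reactant end of the path, at the transition state and at the product end: N2-H6 0.00, 0.50, 0.87; C6-H6 0.95, 0.37, 0.00; C7-N2 1.11, 0.97, 0.81. The synchronicity at the transition state is 0.96: it is counted only over the bonds that form or break (N2-H6 and C6-H6), not over those that only change their order, and 1 would mean that all of them have gone through the same share of their change in bond order. C6-H6 makes up 55% of the stretching of the two forming and breaking bonds in the transition state's imaginary mode (1503i cm-1): the largest share.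

Atom by atom, the IAO charge, at B3LYP-D3(BJ)/def2-SVP, in e at the reactant end of the path, the transition state, the product end: H6 0.16, 0.31, 0.31; C6 -0.11, -0.35, -0.38; N2 -0.30, -0.31, -0.25; C7 0.46, 0.46, 0.46. C6 is the ring carbon of the double bond that sits directly beside N2 and starts out with the hydrogen on it, and the largest shift toward negative charge among the named atoms on the way to the transition state is C6's: 0.24 e. H6 is that hydrogen, the one that ends up as the second hydrogen on the neighbouring nitrogen, and among the named atoms H6 has become more positive by 0.15 e on the way to the transition state, more than any other. Of the whole shift in charge on the named atoms the larger part lies before the transition state.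

For this hop of H6 from the ring carbon to the adjacent ring nitrogen the calculation gives a barrier of 90.4 kcal/mol in electronic energy above the minimum at the reactant end of the path at ωB97M-V/def2-TZVP//B3LYP-D3(BJ)/def2-SVP in the gas phase.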